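Two bonds to settle in `C[BH-:3](C)[N+:1](C1CCC1)=[CH2:2]>>C[B:3](C)[N:1](C1CCC1)[CH3:2]`: H3-C2 has to form and B3-H3 has to break. I read the left side. B3 carries two methyl groups, H3 and N1, and it is drawn with a minus sign. N1 is drawn with a plus sign. It is bonded to B3, to C2 and to a cyclobutyl group. The ring of that group has four carbons. C2 is a methylene end, doubly bonded to N1.

Now the right side. B3 holds two methyl groups and N1. N1 holds B3, C2 and the same ring. C2 is now a methyl group that carries the former H3. Both signs are gone. So H3 goes from B3 over to C2, and C2-N1 drops to a single bond. B3-N1 is drawn single on both sides. The two methyl groups on B3 and the ring on N1 are drawn alike on both sides too. The hydrogen has one boron to leave and one carbon to reach.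

As drawn, from left to right, this step is a hydride shift from boron to carbon in the Lewis adduct of a borane and an imine. The step starts from the Lewis adduct of the borane and the imine, and the B-N bond stays; the saddle point and the path are computed here for that adduct alone, in the gas phase.

I want two answers from the path: a place and a height. Before any height I fix my terms: here the level is B3LYP-D3(BJ)/def2-SVP in the gas phase, energies are told in electronic energy and a barrier is measured from the minimum at the reactant end of the path, save where something else is named. For the bonds, charges are IAO charges and bond orders are Wiberg bond orders in the IAO basis.

My two gauges along the path are H3-C2 and B3-H3. I read them at one point near the start of the stretch. Once 3% of the stretch of the path in which the bonds change lies behind, the electronic energy at B3LYP-D3(BJ)/def2-SVP in the gas phase has come to 25.8 kcal/mol above the minimum at the reactant end of the path; H3-C2 measures 2.14 Å (bond order 0.04), B3-H3 measures 1.25 Å (0.87).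

Where does the transition state lie? 23% of the stretch of the path in which the bonds change lies before the transition state.

How high does it stand? I get a barrier of 27.3 kcal/mol in electronic energy above the minimum at the reactant end of the path at B3LYP-D3(BJ)/def2-SVP in the gas phase. Next to it I set a barrier of 26.8 kcal/mol in electronic energy above the minimum at the reactant end of the path at ωB97M-V/def2-TZVP//B3LYP-D3(BJ)/def2-SVP in the gas phase.

Is that transition state early or late? Early or late is judged here by the bond orders: on average the two forming and breaking bonds have come 15% of their way at the transition state (early under 40%, late over 60%), which makes it early; the place on the way, in per cent of the stretch, is a second measure. The path runs in one stage.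

I commit to that and move on. H3 is the atom to watch now, with its bonds to B3 and C2. Once 50% of the stretch of the path in which the bonds change lies behind, the electronic energy at B3LYP-D3(BJ)/def2-SVP in the gas phase has come to 21.1 kcal/mol above the minimum at the reactant end of the path; H3-C2 measures 1.44 Å (bond order 0.42), B3-H3 measures 1.39 Å (0.43). The point at 50% of that stretch is not the path's end: its energy stands 56.4 kcal/mol above the minimum at the product end of the path. The step has a reaction energy of -35.3 kcal/mol in electronic energy between the minima at the two ends of the path at B3LYP-D3(BJ)/def2-SVP in the gas phase.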